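`FC(F)[C:1](COC/[CH:6]=[CH:4]/[CH:7]=[CH2:2])=[CH2:8]`

C1 carries a difluoromethyl group and a methylene that leads through the ether oxygen and a second methylene to C6. C1 is doubly bonded to the methylene end C8. C6 opens a chain of four carbons, C6, C4, C7 and C2, with double bonds C6-C4 and C7-C2 and a methylene end at C2. C6 and C2 are the two ends of that chain, and C1 and C8 are the two ends of the other alkene.

The reaction as drawn is `FC(F)[C:1](COC/[CH:6]=[CH:4]/[CH:7]=[CH2:2])=[CH2:8]>>FC(F)[C@@:1]12COC[C@H:6]1[CH:4]=[CH:7][CH2:2][CH2:8]2`.

The step drawn here, read from left to right, is an intramolecular Diels-Alder reaction.

C2-C8 and C6-C1 form as new bonds. C7-C4 rises to a double bond, while C2-C7, C4-C6 and C8-C1 each drop to a single bond. The product holds a ring of five atoms with the oxygen in it, fused to a ring of six carbons.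

The forecaster reasoned that the short tether would cost energy on the way to the transition state. It thought the difluoromethyl group would give the C1-C8 double bond little electronic help. It thought the two substituents on C1 would also make C6-C1 harder to form. It expected a barrier somewhat above that of a free cycloaddition.

The forecaster expected C2-C8 to change before C6-C1. It reasoned that C6-C1 would trail because of the tether and the substituted carbon C1.

The forecaster judged that the transition state would be central. It reasoned that the tether would push it later than in a free cycloaddition. It expected one stage, with a single transition state and no intermediate.

Now the path itself. Unless something else is named, an energy here is an electronic energy at B3LYP-D3(BJ)/def2-SVP in the gas phase and a barrier is counted from the minimum at the reactant end of the path. Bond orders are Wiberg bond orders in the IAO basis and charges are IAO charges.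

Look at C2-C8 and C6-C1 on the way up: once 26% of the stretch of the path in which the bonds change lies behind, the electronic energy at B3LYP-D3(BJ)/def2-SVP in the gas phase has come to 14.4 kcal/mol above the minimum at the reactant end of the path; C2-C8 measures 2.55 Å (bond order 0.13), C6-C1 measures 2.43 Å (0.12).

Where does the transition state lie? The transition state is reached at 48% of the stretch of the path in which the bonds change. The blind forecast that the transition state would be central does not hold: judged by how far the bond changes have come at the transition state, 35% on average (under 40% early, over 60% late), the transition state is early; the per cent of the stretch says where it lies on the way, which is another measure.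

How high is the barrier? The calculation gives a 22.3 kcal/mol barrier at ωB97M-V/def2-TZVP//B3LYP-D3(BJ)/def2-SVP in the gas phase, in electronic energy, above the minimum at the reactant end of the path. Beside it stands an 18.5 kcal/mol barrier at B3LYP-D3(BJ)/def2-SVP in the gas phase, in electronic energy, above the minimum at the reactant end of the path. The blind forecast of 26.0 kcal/mol for the barrier in electronic energy above the minimum at the reactant end of the path at B3LYP-D3(BJ)/def2-SVP in the gas phase turned out 7.5 kcal/mol too high.

Do C2-C8 and C6-C1 change one after the other? The blind forecast that C2-C8 would change before C6-C1 along the path does not hold: along the path C2-C8 and C6-C1 change together. C2-C8 is half changed at 56% of the stretch of the path in which the bonds change, and C6-C1 is half changed at 58% of that stretch.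

In how many stages do the bonds change? The blind forecast that the path would run in one stage holds: along the path the bonds change in one stage.

Turn once more to C2-C8 and C6-C1: once 49% of the stretch of the path in which the bonds change lies behind, the electronic energy at B3LYP-D3(BJ)/def2-SVP in the gas phase has come to 18.5 kcal/mol above the minimum at the reactant end of the path; C2-C8 measures 2.26 Å (bond order 0.39), C6-C1 measures 2.20 Å (0.34).

From the point at 49% of that stretch the energy has 51.6 kcal/mol yet to fall to the minimum at the product end of the path.

The step has a -33.1 kcal/mol reaction energy at B3LYP-D3(BJ)/def2-SVP in the gas phase, in electronic energy, between the minima at the two ends of the path.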